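The reaction as drawn is `COC(=O)Oc1cc[c:4](-[c:1]2[n:8][o:2][c:3](=O)[o:5]2)cc1>>COC(=O)Oc1cc[c:4]([N:8]=[C:1]=[O:5])cc1.O=[C:3]=[O:2]`. The forecaster thought at once of a very stable small molecule leaving the ring as the driving force. It reasoned that the new cumulated isocyanate would add to that drive. The step drawn here, read from left to right, is a loss of carbon dioxide from a dioxazolone to an isocyanate (the Lossen type).

The ring holds five atoms: C1, N8, O2, C3 and O5. The aryl carbon C4 hangs on C1, and the para position of that aryl ring bears the methyl carbonate group. As drawn, C4-N8 forms, while C4-C1, N8-O2 and C3-O5 break; C3 leaves with O2 as carbon dioxide, and N8, C1 and O5 stay on C4 as the isocyanate.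

The forecaster argued that N8-O2 would be the weakest bond of the ring. It reasoned that breaking this bond and moving the aryl group at one time would keep the barrier up. It thought the carbonate group a weak donor that would ease the migration. The forecaster inferred the height of the barrier from the heating it assumed such rings to need. Loosening N8-O2 should leave nitrogen electron-deficient and pull the aryl group across from C1 to N8. The migrating carbon C4 should roughly bridge C1 and N8, with the new C4-N8 bond still long. The forecaster pictured C3-O5 at the transition state as stretched but still clearly bonded, since C3 would leave as free carbon dioxide only once the ring had opened on the other side. The forecaster judged that the release of energy would pull the transition state toward the reactant side, and it reasoned that the migration would demand substantial progress. It concluded that the transition state would be central.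

The optimised reactant starts from C4-C1 at 1.46 Å at the reactant end of the path, N8-O2 at 1.41 Å and C3-O5 at 1.38 Å. For the bond that forms, the product carries C4-N8 at 1.39 Å at the product end of the path, and the transition state has C4-N8 at 2.13 Å at the transition state. The forecast of 2.05 Å for C4-N8 is 0.08 Å shorter than the calculated value and counts as a hit. At the carbonyl end of the ring, the calculation places C3-O5 at 2.07 Å. The forecast of 1.70 Å for C3-O5 is 0.37 Å shorter than the calculated value. The two remaining bonds stand at N8-O2 at 1.94 Å and C4-C1 at 1.52 Å.

Next comes the progress of each bond, and by bond order is meant the Wiberg bond order in the IAO basis, by charge the IAO charge, at B3LYP-D3(BJ)/def2-SVP. C4-N8 has covered 16% of the way to its product bond order at the transition state, and C4-C1 has covered 21% of the way to its product bond order. N8-O2 has covered 66% of the way to its product bond order, and C3-O5 has covered 77% of the way to its product bond order. The same structure has C1-O5 with a bond order of 1.48 and O2-C3 with a bond order of 1.66. The oxygen O5 carries a charge of -0.30 e on O5 at the reactant end of the path, set beside a charge of -0.46 e on O5 at the transition state. The four forming and breaking bonds have made 45% of their change in bond order on average, with a synchronicity of 0.61 at the transition state. The blind forecast that the transition state would be central holds: this is a central transition state.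

The energy of the step comes next, and barriers are counted from the minimum at the reactant end of the path; unless something else is named they are given in enthalpy, in the gas phase, at ωB97M-V/def2-TZVP//B3LYP-D3(BJ)/def2-SVP. The path has a single stage. The step as a whole comes with a reaction energy of -40.7 kcal/mol in enthalpy between the minima at the two ends of the path at ωB97M-V/def2-TZVP//B3LYP-D3(BJ)/def2-SVP in the gas phase. On the geometries optimised at B3LYP-D3(BJ)/def2-SVP, the saddle point's and those of the minima on both sides, the barrier in enthalpy above the minimum at the reactant end of the path in the gas phase comes to 39.5 kcal/mol at B3LYP-D3(BJ)/def2-SVP, 38.8 kcal/mol at B3LYP/6-31G(d), 35.5 kcal/mol at B3LYP-D3(BJ)/def2-TZVP, 46.9 kcal/mol at ωB97X-D/def2-SVP and 43.1 kcal/mol at ωB97M-V/def2-TZVP. The blind forecast of 36.0 kcal/mol for the barrier in enthalpy above the minimum at the reactant end of the path at ωB97M-V/def2-TZVP//B3LYP-D3(BJ)/def2-SVP in the gas phase lies 7.1 kcal/mol under the calculated value.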